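The forecaster saw only the structures and the bonds that change, and it saw no number from the calculation. The step as drawn is `c1cccc2n[c:1]([Cl:9])c([C@@H](c3sccc3)OCc3ccc(cc3)Br)cc12.[O-:4][c:3]1ccccc1>>[Cl-:9].c1cc[c:3](cc1)[O:4][c:1]1nc2c(cccc2)cc1[C@@H](c1cccs1)OCc1ccc(cc1)Br`. The step is an attack of an anion at an aromatic carbon that bears a halogen. In the substrate, C1 bears Cl9 and stands next to the ring nitrogen of a fused two-ring system. The neighbouring ring carbon carries a branch: one carbon with a thiophene ring and an oxygen on it. That oxygen is linked through a methylene group to a benzene ring with a bromine on it. In the phenoxide, O4 sits on C3 and carries the negative charge. C1-O4 forms, Cl9-C1 breaks, and chloride leaves.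

The forecaster reasoned that the ring nitrogen would activate C1 by accepting negative charge. It judged that the fused benzene ring would spread that charge further. It thought that phenoxide would be a fairly weak nucleophile. The bare anion should bind to the substrate through contacts with its hydrogens and the thiophene ring. Giving up those contacts should add to the barrier. The branch next to C1 should hinder the approach of the phenoxide. The electron-poor ring should help the substitution. The forecaster concluded with one figure for the barrier from these points. The forecaster pictured a single transition state with no real addition intermediate. It expected C1-O4 to be clearly longer than the finished ether bond. It expected Cl9-C1 to be stretched with chloride only partly departed.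

The neural network potential OrbMol v2 yielded coordinates and energies. The measure is gas-phase electronic energy, from the partners' complex. For this step the calculation yields a barrier that comes to 13.6 kcal/mol. The blind guess of 18.0 kcal/mol for the barrier ended up 4.4 kcal/mol too high. The energy balance of the step is a -24.5 kcal/mol reaction energy from one end of the path to the other, the products lying together as one complex. Just one starting arrangement and conformer of the partners was followed.

Now the bonds at the transition state. Charges and Wiberg bond orders stem from GFN2-xTB. There the new bond shows a bond order of 0.49 for C1-O4 at the transition state, and the breaking bond shows a bond order of 0.84 for Cl9-C1. Inside the phenoxide part, the calculation records a bond order of 1.22 for C3-O4.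

Lengths come next, with the leaving group. The bond to chlorine appears with Cl9-C1 at 1.74 Å at the reactant end and then Cl9-C1 at 1.82 Å in the transition state. The guess of 2.10 Å for Cl9-C1 proved 0.28 Å too long. On the oxygen side, the finished ether has a C1-O4 separation of 1.35 Å at the end of the path, and the saddle point has C1-O4 measuring 1.81 Å at the saddle. The forecast of 1.82 Å for C1-O4 was 0.01 Å too long. The potential was built to copy ωB97M-V/def2-TZVPD. To match DFT on similar steps, the energy of the saddle point was lowered by three tenths of a kcal/mol.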